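`C[S@:6](=[O:3])[CH2:8]/[CH:5]=[CH:4]/C1CC1>>C[S:6][O:3][C@@H:4](C1CC1)[CH:5]=[CH2:8]`

`C[S@@:6](=[O:3])[CH2:8]/[CH:5]=[CH:4]/c1cccc(Cl)c1>>C[S:6][O:3][C@H:4](c1cccc(Cl)c1)[CH:5]=[CH2:8]`

The two reactions shown share their class: either one, taken from left to right as drawn, is a [2,3]-sigmatropic rearrangement of an allylic sulfoxide or selenoxide (the Mislow-Evans type).

The cyclopropyl member and the 3-chlorophenyl member share one reacting chain of five labelled atoms, O3, S6, C8, C5 and C4. On the left-hand side of each reaction, the sulfur atom S6 carries a methyl group, a double bond to O3 and the methylene carbon C8; C8 is joined to C5, and C5 is joined to C4 by a trans double bond. On the right-hand side of each, O3 links S6 to C4, C4 is joined to C5, and C8 is the terminal methylene carbon. The right-hand side has the new bond C4-O3, and C8-S6 is lost. C5-C8 rises to a double bond. C4-C5 drops to a single bond. S6-O3 drops to a single bond. The one group changed is the substituent on C4: a cyclopropyl ring in the cyclopropyl member, a 3-chlorophenyl ring in the 3-chlorophenyl member. On the left-hand side this group sits directly on the alkene carbon C4; on the right-hand side it sits directly on C4 as the carbon that bears O3.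

The four numbers rest on the structures optimised at B3LYP-D3(BJ)/def2-SVP; lower means further towards the negative; at 1.0 kcal/mol or less apart, two reaction energies are too close to call; for both members the reaction energy is taken between the reactant and the product, each at its lowest located minimum, right-hand side less left-hand side; the four reaction energies are electronic energies, computed for the gas phase.

At B3LYP-D3(BJ)/def2-SVP the cyclopropyl member shows a reaction energy of -7.5 kcal/mol, the 3-chlorophenyl member one of -5.8 kcal/mol; the two differ by 1.7 kcal/mol, with the cyclopropyl member the lower.

At B3LYP-D3(BJ)/def2-TZVP the reaction energy of the cyclopropyl member is 5.2 kcal/mol and that of the 3-chlorophenyl member 6.3 kcal/mol, so that the cyclopropyl member lies 1.1 kcal/mol lower.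

Run the 3-chlorophenyl member's reaction forwards and the cyclopropyl member's backwards, on paper: the energy of that exchange is the 3-chlorophenyl member's reaction energy less the cyclopropyl member's.

Between B3LYP-D3(BJ)/def2-SVP and B3LYP-D3(BJ)/def2-TZVP the shifts in reaction energy are +12.7 kcal/mol for the cyclopropyl member, +12.1 kcal/mol for the 3-chlorophenyl member; that takes the difference from +1.7 kcal/mol to +1.1 kcal/mol: a change of 0.6 kcal/mol.

The count for this class covers 155 pairs built from 130 reactions: a reaction energy shifts by 11.9 kcal/mol in the median, a difference by 0.5 kcal/mol (sizes only); eight in ten differences change by 1.0 kcal/mol at most; of 103 pairs with a lower member at B3LYP-D3(BJ)/def2-SVP, that member is still the lower at B3LYP-D3(BJ)/def2-TZVP in 83, the other one in 1, and the call is too close in 19; the pairs counted for the class include this pair.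

In the case of one more pair from this class, take the difference as it stands at B3LYP-D3(BJ)/def2-SVP and use that value at B3LYP-D3(BJ)/def2-TZVP: eight pairs out of ten stay within 1.0 kcal/mol; of the 103 ranked pairs the ranking survives in 83; for a single reaction energy the median shift is 11.9 kcal/mol: at least twice a difference's 0.5 kcal/mol; the accuracy of either level is not what these counts test.

This pair: a change of 0.6 kcal/mol in the difference, within the 1.0 kcal/mol that covers eight pairs in ten; at B3LYP-D3(BJ)/def2-SVP as at B3LYP-D3(BJ)/def2-TZVP, the lower reaction energy belongs to the cyclopropyl member.

How often such an estimate holds was counted on some computed cases of the class; for further cases it may hold less often.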